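How high is the barrier of this step, and which number should I quote for it?

Start with the structures as drawn: `[N-:6]=[N+:8]=[O:4].CC(=O)[C:3](C)=[CH2:5]>>CC(=O)[C@@:3]1(C)[O:4][N:8]=[N:6][CH2:5]1`. C3 carries a methyl group and an acetyl group, and its double-bond partner C5 is a bare methylene end. In the other molecule, N8 stands in the middle, with O4 and N6 at the two ends. Two bonds must form, O4-C3 and N6-C5, and a ring of five atoms closes. As drawn, from left to right, this step is a 1,3-dipolar cycloaddition of nitrous oxide to an alkene.

Let us reason from the drawing before we open the calculation. The forecaster reasoned that this dipole would be a poor one and reluctant to bend. It thought the acetyl group would give some help. It reasoned that the methyl group on C3 would add a cost at the forming carbon-oxygen bond. The forecaster argued that the s-cis arrangement would carry a penalty into the transition state. The forecaster concluded that the barrier would be high. Turning two pi bonds into two sigma bonds should release energy. The forecaster thought that losing the dipole's stabilisation and being left with a weak nitrogen-oxygen link would offset much of that gain.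

Now to the calculation. The setting, unless another is named: electronic energy, ωB97M-V/def2-TZVP//B3LYP-D3(BJ)/def2-SVP, the gas phase, with a barrier measured from the separated molecules. The climb to the saddle point comes out as a barrier of 28.8 kcal/mol at ωB97M-V/def2-TZVP//B3LYP-D3(BJ)/def2-SVP in the gas phase, in electronic energy, above the separated molecules. The blind forecast of 29.0 kcal/mol for the barrier in electronic energy above the separated molecules at ωB97M-V/def2-TZVP//B3LYP-D3(BJ)/def2-SVP in the gas phase came out 0.2 kcal/mol too high, which counts as a hit.

That is one number, and your question is which others stand beside it. With zero-point energy included, the calculation arrives at a barrier of 29.7 kcal/mol at ωB97M-V/def2-TZVP//B3LYP-D3(BJ)/def2-SVP in the gas phase, in electronic energy with zero-point energy, above the separated molecules. Enthalpy gives a barrier of 28.9 kcal/mol at ωB97M-V/def2-TZVP//B3LYP-D3(BJ)/def2-SVP in the gas phase, in enthalpy, above the separated molecules. The step to free energy brings a barrier of 40.7 kcal/mol at ωB97M-V/def2-TZVP//B3LYP-D3(BJ)/def2-SVP in the gas phase, in free energy (harmonic, 1 atm), above the separated molecules.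

The treatment of low modes after Grimme gives each vibration an entropy between that of a harmonic oscillator and that of a free rotor, the softer the vibration, the closer to the rotor, while zero-point energy and enthalpy stay harmonic. This treatment yields a barrier of 40.8 kcal/mol at ωB97M-V/def2-TZVP//B3LYP-D3(BJ)/def2-SVP in the gas phase, in free energy (low modes after Grimme, 1 atm), above the separated molecules. A change of standard state leads to a barrier of 38.8 kcal/mol at ωB97M-V/def2-TZVP//B3LYP-D3(BJ)/def2-SVP in the gas phase, in free energy (harmonic, 1 M), above the separated molecules. With the low modes treated as before, the figure is a barrier of 38.9 kcal/mol at ωB97M-V/def2-TZVP//B3LYP-D3(BJ)/def2-SVP in the gas phase, in free energy (low modes after Grimme, 1 M), above the separated molecules.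

Next, keep the geometries and change the level. On the geometries optimised at B3LYP-D3(BJ)/def2-SVP, the saddle point's and those of the minima on both sides, the barrier in electronic energy above the separated molecules in the gas phase comes to 22.7 kcal/mol at B3LYP-D3(BJ)/def2-SVP, 28.0 kcal/mol at M06-2X/6-311+G(d,p), 27.9 kcal/mol at ωB97X-D/6-311+G(d,p) and 28.8 kcal/mol at ωB97M-V/def2-TZVP. Set against the level of the geometries, in electronic energy in the gas phase, the change from B3LYP-D3(BJ)/def2-SVP to M06-2X/6-311+G(d,p)//B3LYP-D3(BJ)/def2-SVP raises the barrier, counted from the separated molecules, by 5.3 kcal/mol. Likewise, in electronic energy in the gas phase, the change from B3LYP-D3(BJ)/def2-SVP to ωB97X-D/6-311+G(d,p)//B3LYP-D3(BJ)/def2-SVP raises the barrier, counted from the separated molecules, by 5.2 kcal/mol.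

Last comes where the step leads. The path ends with a reaction energy of -9.1 kcal/mol at ωB97M-V/def2-TZVP//B3LYP-D3(BJ)/def2-SVP in the gas phase, in electronic energy, between the minima at the two ends of the path. The geometry's own level gives a reaction energy of -2.8 kcal/mol at B3LYP-D3(BJ)/def2-SVP in the gas phase, in electronic energy, between the minima at the two ends of the path. The calculation also has a reaction energy of -11.3 kcal/mol at ωB97M-V/def2-TZVP//B3LYP-D3(BJ)/def2-SVP in the gas phase, in electronic energy, between the separate, relaxed molecules of the two sides. The blind forecast of -14.0 kcal/mol for the reaction energy in electronic energy between the separate, relaxed molecules of the two sides at ωB97M-V/def2-TZVP//B3LYP-D3(BJ)/def2-SVP in the gas phase came out 2.7 kcal/mol too low.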